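Let us begin with what the forecaster had on the board: the two structures, the bonds that change and the question asked, and no number from the calculation. Partner A is `CO[C:1](C)=[C:9]=O`, which bears C1 and C9, and partner B is `[O:5]=[CH:3]C1CCC1`, which bears C3 and O5. In partner A, C1 carries a methoxy group and a methyl group and is double-bonded to C9, which is double-bonded to its own oxygen. In partner B, C3 is the aldehyde carbon on a cyclobutyl ring, and O5 is the oxygen double-bonded to it. Two bonds form, C1-C3 and C9-O5, while C1-C9 drops to a single bond and C3-O5 drops to a single bond. The product as drawn holds a four-membered ring.

What would somebody make of that with only these drawings? The forecaster reasoned that C9 would be the electrophilic site. It expected a lone pair on O5 to be the natural first partner for C9. C9-O5 should then be partly formed at the transition state. C1-C3 should still be long at that point, since C1 would swing over to C3 only as partner A bends. For the height of the climb, the forecaster thought that the methoxy group on C1 would dampen the electrophilicity of C9. It also expected the methyl group on C1 and the cyclobutyl group on C3 to make the closing ring costly. The forecaster concluded that this addition should have a barrier above that of a less substituted pair. The forecaster judged that the transition state would be central, with one bond developed and the other only beginning.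

Now we put the calculation up beside all this. The path runs in one stage. We take the carbon-oxygen bond, where the calculation has C9-O5 at 1.87 Å at the transition state. The forecast of 1.85 Å for C9-O5 came out 0.02 Å too short, which counts as a hit. For the carbon-carbon bond the optimised structure has C1-C3 at 2.50 Å. The forecast of 2.25 Å for C1-C3 came out 0.25 Å too short. Beside these we set the closed ring, where the calculation arrives at C9-O5 at 1.36 Å at the product end of the path and C1-C3 at 1.56 Å.

Lengths alone leave open how far the bonding has come, so we need a second measure. By bond order is meant the Wiberg bond order in the IAO basis, by charge the IAO charge, at B3LYP-D3(BJ)/def2-SVP. For the two new bonds we read C9-O5 with a bond order of 0.37 at the transition state and C1-C3 with a bond order of 0.19. The two remaining bonds on our list stand at C1-C9 with a bond order of 1.36 and C3-O5 with a bond order of 1.49. C1-C3 has made 20% of its change in bond order, and C9-O5 has made 35% of its change in bond order. On average the two forming bonds stand at 28% of their change in bond order, and the optimised structure has a synchronicity of 0.74 at the transition state. On the position of the saddle point, the blind forecast that the transition state would be central does not hold: the transition state is early.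

Let us look at charge for a moment. On C3 we have a charge of 0.27 e on C3 at the reactant end of the path and then a charge of 0.22 e on C3 at the transition state. On O5 we have a charge of -0.39 e on O5 at the reactant end of the path and then a charge of -0.39 e on O5 at the transition state. Between the two molecules the calculation has a net charge of 0.00 e on partner A at the transition state and a net charge of 0.00 e on partner B at the transition state. Turning to the frontier orbitals, partner A brings the HOMO of partner A at -5.4 eV at B3LYP-D3(BJ)/def2-SVP, and partner B brings the LUMO of partner B at -0.8 eV at B3LYP-D3(BJ)/def2-SVP. The gap from the HOMO of partner B to the LUMO of partner A at B3LYP-D3(BJ)/def2-SVP, 5.4 eV, is larger than the gap from the HOMO of partner A to the LUMO of partner B at B3LYP-D3(BJ)/def2-SVP, 4.6 eV.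

Then come the energies. What follows is electronic energy with zero-point energy at ωB97M-V/def2-TZVP on geometries from B3LYP-D3(BJ)/def2-SVP in the gas phase wherever nothing else is named, with each barrier counted from the separated molecules. For the whole step the calculation arrives at a reaction energy of -39.7 kcal/mol in electronic energy with zero-point energy between the separate, relaxed molecules of the two sides at ωB97M-V/def2-TZVP//B3LYP-D3(BJ)/def2-SVP in the gas phase. We can split the climb into what each molecule pays and what the pair gets back. The 17.3 kcal/mol of electronic energy to distort partner A, the 3.6 kcal/mol of electronic energy to distort partner B and the electronic interaction energy of -11.4 kcal/mol between them add up to the barrier of 9.5 kcal/mol in electronic energy above the separated molecules at B3LYP-D3(BJ)/def2-SVP in the gas phase. Now the surroundings. Going from the gas phase to the SMD (solvation model based on density) continuum model of acetonitrile at B3LYP-D3(BJ)/def2-SVP, in electronic energy, moves the barrier, counted from the separated molecules, by 1.0 kcal/mol, which counts as about the same. Going from the gas phase to the SMD (solvation model based on density) continuum model of toluene at B3LYP-D3(BJ)/def2-SVP, in electronic energy, raises the barrier, counted from the separated molecules, by 1.1 kcal/mol. That leaves the climb itself, in the gas phase again, across the methods we have.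

The barrier in electronic energy with zero-point energy above the separated molecules in the gas phase, always with the saddle point and the minima on both sides as optimised at B3LYP-D3(BJ)/def2-SVP, comes to 11.2 kcal/mol at B3LYP-D3(BJ)/def2-SVP, 16.9 kcal/mol at B3LYP/6-31G(d), 10.1 kcal/mol at B3LYP-D3(BJ)/6-31G(d), 17.5 kcal/mol at M06-2X/def2-TZVP and 16.3 kcal/mol at ωB97M-V/def2-TZVP. The blind forecast of 31.0 kcal/mol for the barrier in electronic energy with zero-point energy above the separated molecules at ωB97M-V/def2-TZVP//B3LYP-D3(BJ)/def2-SVP in the gas phase came out 14.7 kcal/mol too high.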